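In the step `c1ccc(-[c:2]2nc[cH:4][n:1][n:8]2)cc1.OC[C:7]#[CH:5]>>OC[c:7]1[cH:4]cn[c:2](-c2ccccc2)[cH:5]1.[N:1]#[N:8]`, which bonds are made and broken, and what stands at the atoms that react?

C2-C5 and C4-C7 have to be made; C2-N8 and N1-C4 have to be broken. As drawn, from left to right, this step is a Diels-Alder reaction of a triazine or pyridazine with an alkyne in which dinitrogen leaves in the same kinetic step. From the saddle point the path followed at this level leads down to the aromatic ring and dinitrogen and passes the bicyclic adduct's geometry without stopping at a minimum.

The left side holds two molecules. The triazine `c1ccc(-[c:2]2nc[cH:4][n:1][n:8]2)cc1` has a six-membered ring of three carbons and three nitrogens. From C2 this ring runs through N8, N1 and C4, then through an unlabelled carbon and an unlabelled nitrogen, and back to C2. C2 carries a phenyl group and C4 carries a hydrogen. The alkyne `[CH:5]#[C:7]CO` is propargyl alcohol, with a triple bond between C5 and C7. C5 carries a hydrogen and C7 carries the hydroxymethyl group.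

The right side also holds two molecules. The pyridine `OC[c:7]1[cH:4]cn[c:2](-c2ccccc2)[cH:5]1` has a six-membered ring of five carbons and one nitrogen, and that nitrogen is the unlabelled one of the triazine. The new bond C2-C5 joins the phenyl-bearing carbon to the hydrogen-bearing end of the alkyne. The new bond C4-C7 joins the hydrogen-bearing ring carbon to the alkyne carbon with the hydroxymethyl group. In the pyridine, C5 is the ring atom between C2 and C7, and C7 is the ring atom between C5 and C4. The other product is dinitrogen, `[N:1]#[N:8]`, which consists of N1 and N8 joined by a triple bond.

By reaction energy is meant the difference between the separate, relaxed molecules of the two sides; the energies are electronic, in the gas phase; one set of geometries, optimised at B3LYP-D3(BJ)/def2-SVP, serves both levels. This step's reaction energy is -99.5 kcal/mol at M06-2X/def2-TZVP and -100.6 kcal/mol at ωB97M-V/def2-TZVP; the shift is -1.1 kcal/mol. Among the 156 steps counted for this class, the median shift is -1.3 kcal/mol and eight of ten fall between -2.0 kcal/mol and -0.8 kcal/mol; this step, one of those counted, lies inside that span. On a further step of the class, the estimate of the reaction energy at ωB97M-V/def2-TZVP is the value at M06-2X/def2-TZVP less 1.3 kcal/mol, allowing 0.7 kcal/mol, that span's farthest reach from its median; the margin is on the shift between the two levels alone, not on how accurate either level is. Applied to this step, the rule turns -99.5 kcal/mol into -100.8 kcal/mol (less 1.3 kcal/mol), where ωB97M-V/def2-TZVP gives -100.6 kcal/mol; the difference, 0.2 kcal/mol, is inside the margin.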